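The ethyl member is `CC[C-:8]([N+:7](C)=[CH2:10])[CH:1]=[C:3](C)[CH3:9]>>CC/[C:8]([N:7](C)[CH3:10])=[CH:1]/[C:3](C)=[CH2:9]`, and the 3-pyridyl member is `C[N+:7](=[CH2:10])[C-:8](c1cccnc1)[CH:1]=[C:3](C)[CH3:9]>>C[N:7]([CH3:10])/[C:8](c1cccnc1)=[CH:1]\[C:3](C)=[CH2:9]`.

As drawn, from left to right, either reaction is a [1,6] shift of hydrogen from a methyl group, cis to the dipole on the far carbon of the vinyl group, to the methylene end of a vinyl azomethine ylide, giving an N-methyl-1-aminodiene.

The single change between the two structures is the group on C8: an ethyl group in the ethyl member, a 3-pyridyl group in the 3-pyridyl member. The rest of the two reactants is the same. In each, N7 bears a positive formal charge, a methyl group and a double bond to the methylene carbon C10. C8 bears a negative formal charge, the varied group and the vinyl carbon C1, and C1 is joined by a double bond to C3, which carries two methyl groups; C9 is one of these. In both reactions H9-C9 breaks and H9-C10 forms in the same step. C9-C3 rises to a double bond, C3-C1 drops to a single bond, C1-C8 rises to a double bond and N7-C10 drops to a single bond. The varied group therefore stands on an atom that neither gains nor loses a bond to H9, and only N7 lies between C8 and C10. Each product carries no formal charges: C10 is now a methyl group on N7, C8 bears a dimethylamino group and the ethyl or 3-pyridyl group, and C9, C3, C1 and C8 make up the diene.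

Which barrier is the lower is said only for gaps over 1.0 kcal/mol; both media use one set of geometries, optimised in the gas phase; both members' barriers are counted from the reactant at its lowest located minimum; the barriers are given in electronic energy, all of them at B3LYP-D3(BJ)/def2-SVP.

In the gas phase one finds a barrier of 5.7 kcal/mol for the ethyl member and of 7.4 kcal/mol for the 3-pyridyl member; between the two lies a gap of 1.7 kcal/mol, the ethyl member being the lower.

In a conductor-like polarizable continuum model of acetonitrile the barrier is 5.2 kcal/mol for the ethyl member and 7.9 kcal/mol for the 3-pyridyl member: the two lie 2.7 kcal/mol apart, and the ethyl member has the lower barrier.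

Between the gas phase and the conductor-like model of acetonitrile the two barriers move by -0.5 kcal/mol (the ethyl member) and +0.5 kcal/mol (the 3-pyridyl member); the gap, the 3-pyridyl member's barrier less the ethyl member's, goes from +1.7 kcal/mol to +2.7 kcal/mol: a move of 1.0 kcal/mol.

Over 41 counted pairs, made of 49 reactions of this class, the median size of a barrier's move is 0.4 kcal/mol, that of a gap's move 0.3 kcal/mol; 0.5 kcal/mol or less is the move of eight gaps in ten; 23 of the pairs have a gap that is called in the gas phase: in the conductor-like model of acetonitrile the order is kept in 22 of these, turned round in none and too close to call in 1; the count takes in this pair too.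

Where a further pair of the class comes in, the gap in the gas phase stands for the gap in the conductor-like model of acetonitrile, give or take 0.5 kcal/mol in eight cases of ten; against a gap's 0.3 kcal/mol, a barrier's own median move is 0.4 kcal/mol: more, but not twice as much; how true the continuum model is lies outside these numbers.

With 1.0 kcal/mol, the move of this pair's gap lies beyond the allowance of 0.5 kcal/mol; the order of the two holds, with the ethyl member the lower in the gas phase as in the conductor-like model of acetonitrile.

How often such an estimate holds was counted on some computed cases of the class; for further cases it may hold less often.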